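Start with what sits on the reacting atoms, as drawn. In `Br[C:7]([CH:8]=[CH2:6])=[CH2:1]` you see a bromine on C7, and C7 stands between C1 and C8. In `CCC(=O)[C:4](C)=[CH2:5]` C4 carries a methyl group and a propanoyl group, while C5 is a bare methylene end. Here is the whole step: `Br[C:7]([CH:8]=[CH2:6])=[CH2:1].CCC(=O)[C:4](C)=[CH2:5]>>CCC(=O)[C@:4]1(C)[CH2:6][CH:8]=[C:7](Br)[CH2:1][CH2:5]1`. As drawn, from left to right, this step is a Diels-Alder reaction.

What has to change? C6-C4 forms and C1-C5 forms, so a six-membered ring closes in the product. C8-C7 rises to a double bond, while C6-C8, C7-C1 and C4-C5 each drop to a single bond. The bromine stays on C7, and C4 keeps its methyl and propanoyl groups.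

The saddle point and the minima on both sides were optimised at B3LYP-D3(BJ)/def2-SVP. At that saddle point the reacting atoms form a ring of six atoms, and the transition state is exo, with the propanoyl carbonyl group s-cis to the C4-C5 double bond. Every other level you meet today is a single point on those geometries. Two questions are open. How high is the barrier at the geometry's own level? And how far does that number differ from level to level?

The setting, unless another is named: electronic energy, B3LYP-D3(BJ)/def2-SVP, the gas phase, with a barrier measured from the separated molecules. You start from a barrier that comes to 10.8 kcal/mol in electronic energy above the separated molecules at B3LYP-D3(BJ)/def2-SVP in the gas phase. The step as a whole comes with a reaction energy that comes to -45.1 kcal/mol in electronic energy between the separate, relaxed molecules of the two sides at B3LYP-D3(BJ)/def2-SVP in the gas phase.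

Now stay on those geometries and change the level. What do you get? You get a barrier that comes to 20.5 kcal/mol in electronic energy above the separated molecules at B3LYP/6-31G(d)//B3LYP-D3(BJ)/def2-SVP in the gas phase. Beside it stands a reaction energy that comes to -35.6 kcal/mol in electronic energy between the separate, relaxed molecules of the two sides at B3LYP/6-31G(d)//B3LYP-D3(BJ)/def2-SVP in the gas phase. Set against B3LYP-D3(BJ)/def2-SVP, B3LYP/6-31G(d)//B3LYP-D3(BJ)/def2-SVP raises the barrier, counted from the separated molecules, by 9.7 kcal/mol; both barriers are in electronic energy in the gas phase.

Which level comes next? The calculation now has a barrier that comes to 9.0 kcal/mol in electronic energy above the separated molecules at PBE0-D3(BJ)/def2-SVP//B3LYP-D3(BJ)/def2-SVP in the gas phase. For the whole step you read a reaction energy that comes to -55.4 kcal/mol in electronic energy between the separate, relaxed molecules of the two sides at PBE0-D3(BJ)/def2-SVP//B3LYP-D3(BJ)/def2-SVP in the gas phase. Set against B3LYP-D3(BJ)/def2-SVP, PBE0-D3(BJ)/def2-SVP//B3LYP-D3(BJ)/def2-SVP lowers the barrier, counted from the separated molecules, by 1.8 kcal/mol; both barriers are in electronic energy in the gas phase.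

Two levels remain. Take the first of them, and you find a barrier that comes to 17.3 kcal/mol in electronic energy above the separated molecules at M06-2X/def2-TZVP//B3LYP-D3(BJ)/def2-SVP in the gas phase. With it goes a reaction energy that comes to -44.3 kcal/mol in electronic energy between the separate, relaxed molecules of the two sides at M06-2X/def2-TZVP//B3LYP-D3(BJ)/def2-SVP in the gas phase. Set against B3LYP-D3(BJ)/def2-SVP, M06-2X/def2-TZVP//B3LYP-D3(BJ)/def2-SVP raises the barrier, counted from the separated molecules, by 6.5 kcal/mol; both barriers are in electronic energy in the gas phase.

And the final one? Here the calculation has a barrier that comes to 18.1 kcal/mol in electronic energy above the separated molecules at ωB97M-V/def2-TZVP//B3LYP-D3(BJ)/def2-SVP in the gas phase. The step as a whole comes with a reaction energy that comes to -46.6 kcal/mol in electronic energy between the separate, relaxed molecules of the two sides at ωB97M-V/def2-TZVP//B3LYP-D3(BJ)/def2-SVP in the gas phase. Set against B3LYP-D3(BJ)/def2-SVP, ωB97M-V/def2-TZVP//B3LYP-D3(BJ)/def2-SVP raises the barrier, counted from the separated molecules, by 7.3 kcal/mol; both barriers are in electronic energy in the gas phase.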